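Notes to self on one step, drawn with its labels so I can rerun it in my head later: `N#CC/[CH:3]=[S+:7]/[O-:8].CC(=O)[C:2]#[CH:1]>>CC(=O)[C:2]1=[CH:1][C@@H:3](CC#N)[S:7][O:8]1`.

On seeing these structures the forecaster thought that the acetyl group on C2 would pull density out of the triple bond. C1, the terminal carbon, should then be the electrophilic site of the alkyne.

The step drawn here, read from left to right, is a 1,3-dipolar cycloaddition of a sulfine (a thiocarbonyl oxide) to an alkyne. Partner A is `N#CC/[CH:3]=[S+:7]/[O-:8]`, which bears C3, S7 and O8, and partner B is `[CH:1]#[C:2]C(C)=O`, which bears C1 and C2.

Reading the drawing before anything else: C3 carries the cyanomethyl group and one hydrogen, S7 is bonded to both C3 and O8, and C1 carries one hydrogen. Two bonds form, C3-C1 and O8-C2, so a five-membered ring closes through C1, C2, O8, S7 and C3. C3-S7 drops to a single bond as drawn, and the triple bond between C1 and C2 is drawn as a double bond in the product.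

The forecaster reasoned that the highest occupied orbital of the sulfine would be concentrated on carbon and oxygen, and that C3 would be its nucleophilic end. It argued that the cyanomethyl group would be only mildly withdrawing. C3 reaching toward C1 should then be the main interaction at the transition state, and that contact should be the shorter of the two. O8 was thought to be a poorer nucleophile, facing a carbon shielded by the acetyl group. The forecaster concluded that O8-C2 would stay clearly longer.

For the energy, the forecaster reasoned that an activated alkyne and a reactive dipole would keep the barrier down. It expected a real cost all the same, since the linear alkyne would have to bend and the sulfine would have to distort. Both forming bonds should still be some way from their final lengths, yet the ring shape should already be there. From this the forecaster concluded that the transition state would be central.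

Now the calculation, starting with the saddle point itself. It comes with a single imaginary frequency of 399i cm-1. On the course of the reaction, the path has a single stage.

Take the carbon-carbon contact. The optimised structure has C3-C1 measuring 2.10 Å at the transition state. The forecast of 2.15 Å for C3-C1 is 0.05 Å longer than the calculated value and counts as a hit. Next comes C3-C1 measuring 1.51 Å at the product end of the path.

Then the carbon-oxygen contact, where the same structure shows O8-C2 measuring 2.37 Å at the transition state. The forecast of 2.60 Å for O8-C2 is 0.23 Å longer than the calculated value. The path ends with O8-C2 measuring 1.36 Å at the product end of the path.

Lengths alone leave open how much bonding is there. From here on, by bond order is meant the Wiberg bond order in the IAO basis, by charge the IAO charge, at B3LYP-D3(BJ)/def2-SVP. The two new contacts come to C3-C1 with a bond order of 0.41 at the transition state and O8-C2 with a bond order of 0.21. The bonds that the partners bring along carry C3-S7 with a bond order of 1.31, C1-C2 with a bond order of 2.46 and S7-O8 with a bond order of 1.20. C3-C1 stands at 40% of its change in bond order, and O8-C2 stands at 19% of its change in bond order. The two forming bonds have made 30% of their change in bond order on average.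

Where does that put the saddle point on the path? The blind forecast that the transition state would be central does not hold: the transition state is early.

Now the two new bonds against each other. At the transition state, O8-C2 is less advanced than C3-C1. The balance between them comes to a synchronicity of 0.66 at the transition state. Looking at the motion across the saddle point, C3-C1 makes up 78% of the stretching of the two forming bonds in the imaginary mode, and O8-C2 makes up 22% of the stretching of the two forming bonds in the imaginary mode.

Turning to the frontier orbitals of the separate partners, the gap from the HOMO of partner B to the LUMO of partner A at B3LYP-D3(BJ)/def2-SVP, 4.7 eV, is smaller than the gap from the HOMO of partner A to the LUMO of partner B at B3LYP-D3(BJ)/def2-SVP, 5.7 eV.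

Now the energies. Energies are given in electronic energy at ωB97X-D/def2-TZVP//B3LYP-D3(BJ)/def2-SVP in the gas phase, unless something else is named, and a barrier is counted from the complex of the two partners. Getting into shape is the opening item: partner A needs 12.6 kcal/mol of electronic energy to distort partner A into its transition-state shape at B3LYP-D3(BJ)/def2-SVP in the gas phase. Partner B needs 8.0 kcal/mol of electronic energy to distort partner B into its transition-state shape at B3LYP-D3(BJ)/def2-SVP in the gas phase. Against these stands an electronic interaction energy of -15.0 kcal/mol between the two distorted partners at the transition state at B3LYP-D3(BJ)/def2-SVP in the gas phase.

The whole step, from one end to the other, carries a reaction energy in electronic energy between the minima at the two ends of the path at ωB97X-D/def2-TZVP//B3LYP-D3(BJ)/def2-SVP in the gas phase that comes to -52.0 kcal/mol.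

That leaves the height of the climb. Counted from the separated molecules, the path has a barrier in electronic energy above the separated molecules at B3LYP-D3(BJ)/def2-SVP in the gas phase that comes to 5.7 kcal/mol. Counted from the complex, the calculation arrives at a barrier in electronic energy above the complex of the two partners at ωB97X-D/def2-TZVP//B3LYP-D3(BJ)/def2-SVP in the gas phase that comes to 23.6 kcal/mol. The blind forecast of 16.0 kcal/mol for the barrier in electronic energy above the complex of the two partners at ωB97X-D/def2-TZVP//B3LYP-D3(BJ)/def2-SVP in the gas phase lies 7.6 kcal/mol under the calculated value.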